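`CO/[CH:7]=[CH:6]\[O:1][CH2:4][CH:5]=[CH2:9]`

Six atoms make up the ring in which the bonds change: O1, C4, C5, C9, C7 and C6. At the transition state this ring is boat-shaped. The starting material is `CO/[CH:7]=[CH:6]\[O:1][CH2:4][CH:5]=[CH2:9]`, a small open-chain ether with no ring of its own. Its central oxygen, O1, carries two different carbon arms. On one side sits C4, a methylene carbon, and from it the chain runs to C5 and on to C9, the methylene end of a carbon-carbon double bond. On the other side sits C6, a carbon with one hydrogen, double-bonded to C7. C7 also has one hydrogen, and it carries the methoxy group, the one substituent in the molecule. Read along the chain from C7 through C6, O1, C4 and C5 to C9, and the two ends of that chain are the carbons that have to meet.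

In the one step drawn, C7-C9 forms and O1-C4 breaks. Around the ring, C6-O1 rises to a double bond, C4-C5 rises to a double bond, C7-C6 drops to a single bond and C5-C9 drops to a single bond.

The product is `CO[C@@H:7]([CH2:9][CH:5]=[CH2:4])[CH:6]=[O:1]`, again open-chain, with the same atoms in a new order. C6 and O1 are now an aldehyde group. C7 stands next to it and has become a stereocentre, holding its hydrogen, the methoxy group, C6 and C9. C9 is now a methylene that links C7 to C5, and C4 is the methylene end of the double bond. So the methoxy group stays on C7, on the carbon next to the aldehyde. The three-carbon piece has moved from oxygen to carbon and turned end for end: it was held through C4 and is now held through C9.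

53 reactions that we have computed ourselves make up a card of this reaction's class: each, as drawn, a Claisen-type [3,3]-sigmatropic rearrangement of an allyl vinyl or allyl aryl ether, sulfide or amine, each with a path that joins its two ends; all of them are computed here along the path that passes through a boat-shaped saddle point, start from a 1-substituted allyl vinyl ether, and vary in the (Z) group on the end carbon of the vinyl part. Energies are electronic energies at ωB97M-V/def2-TZVP//B3LYP-D3(BJ)/def2-SVP in the gas phase; a barrier counts from the minimum at the reactant end of the path. The card's median barrier is 32.7 kcal/mol, and eight of ten of its barriers lie between 32.0 kcal/mol and 36.2 kcal/mol. The card's test on itself: each member is left out in turn and given the median of the others; the mean absolute error is 1.3 kcal/mol, and 81% of the estimates lie within two kcal/mol. The card's estimate for this reaction, made without it, comes to 32.7 kcal/mol. Calculated, the barrier is 34.7 kcal/mol. That lies inside the span of the card's middle eight tenths. The estimate came out 2.0 kcal/mol too low, a miss larger than the card's mean error of 1.3 kcal/mol. At the saddle point, C7-C9: between 2.45 Å and 2.57 Å in eight of ten of the card's reactions, 2.51 Å by the card's estimate, 2.55 Å in the calculation; O1-C4: between 2.02 Å and 2.11 Å in eight of ten of the card's reactions, 2.08 Å by the card's estimate, 2.09 Å in the calculation. By how far its bonds have changed, this is a central transition state.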